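Look at which groups sit on and next to the reacting atoms in `C[C:1](=[CH2:7])[C:8](c1c(F)c(F)c(F)c(F)c1F)=[N+:3]=[N-:2]>>C[C:1]1=[C:8](c2c(F)c(F)c(F)c(F)c2F)[N:3]=[N:2][CH2:7]1`. C8 bears a benzene ring with five fluorine atoms and the diazo unit, with N3 bound to C8 and N2 at the end of the chain. C1, next to C8, bears a methyl group and the methylene carbon C7. As drawn, from left to right, this step is a 1,5-electrocyclisation of a vinyldiazo compound to a 3H-pyrazole.

So what do you have in the reactant? You have an open chain of five atoms, C7, C1, C8, N3 and N2, with a methylene group at one end and a terminal nitrogen at the other. N3 carries a formal positive charge and N2 a formal negative one. As drawn, C7 is doubly bonded to C1, and C1 is singly bonded to C8. Which bond is new? C7-N2 forms, the one bond that the drawing adds, and it joins the two ends of the chain. What happens between the carbons? C1-C8 rises to a double bond, and C7-C1 drops to a single bond, as does C8-N3 further along the chain. And what do you find in the product? You find a five-membered ring, closed by C7-N2, with no formal charge on N3 or N2. C7 now stands as a methylene carbon between C1 and N2.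

Electronic energies in the gas phase, barriers from the reactant at its lowest located minimum; both levels on geometries from B3LYP-D3(BJ)/def2-SVP. This step's barrier is 27.3 kcal/mol at M06-2X/def2-TZVP and 24.1 kcal/mol at ωB97M-V/def2-TZVP: it moves by -3.2 kcal/mol. Of its class 65 steps are computed alike: for them that move has a median of -3.4 kcal/mol, and eight of ten lie between -3.8 kcal/mol and -3.0 kcal/mol: this step lies inside that span. What to allow for on a next step of this class computed alike: 0.4 kcal/mol around the barrier at M06-2X/def2-TZVP with the class's median added, as in eight of ten or more of these steps. Taken as it is, this step's barrier at M06-2X/def2-TZVP misses the one at ωB97M-V/def2-TZVP by 3.2 kcal/mol; the sum with the median, 23.9 kcal/mol, is 0.2 kcal/mol off, within the allowance. This step does not belong to the 65 steps counted.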